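The step under discussion is drawn as `CS[c:7]1o[cH:9][cH:3][cH:8]1.FC(F)[CH:2]=[O:6]>>CS[C@:7]12O[C@H:9]([CH:3]=[CH:8]1)[O:6][C@@H:2]2C(F)F`. In the five-membered ring on the left, C7 carries the methylthio group and C9 carries a hydrogen, and both of these carbons stand next to the ring oxygen. In the second molecule, the carbonyl carbon C2 bears the difluoromethyl group and a hydrogen, and O6 is its partner in the carbonyl group. The step drawn here, read from left to right, is a hetero-Diels-Alder reaction of a diene with a heterodienophile. Two bonds form, C7-C2 and C9-O6. C2-O6 drops to a single bond, C7-C8 and C3-C9 drop to single bonds, and C8-C3 rises to a double bond. The product is bicyclic, with the former ring oxygen bridging C7 and C9.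

The saddle point and the minima on both sides were optimised at B3LYP-D3(BJ)/def2-SVP in gas phase. At the saddle point, the reacting atoms form a ring of six atoms, and the arrangement is endo, with the difluoromethyl group as the reference group. Two questions stay open. How high is the barrier to this ring, and how far does that number differ from level to level? And on which side of zero does the reaction energy lie at each level?

In what comes next, energies are given in electronic energy at B3LYP-D3(BJ)/def2-SVP in the gas phase and a barrier is counted from the separated molecules, unless something else is named. For the saddle point, the calculation arrives at a barrier of 16.1 kcal/mol at B3LYP-D3(BJ)/def2-SVP in the gas phase, in electronic energy, above the separated molecules. The two sides of the step stand apart by a reaction energy of -0.2 kcal/mol at B3LYP-D3(BJ)/def2-SVP in the gas phase, in electronic energy, between the separate, relaxed molecules of the two sides.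

Two further levels remain, each a single point on the structures just described. The first of them is B3LYP/6-31G(d). Here the saddle point comes out with a barrier of 22.8 kcal/mol at B3LYP/6-31G(d)//B3LYP-D3(BJ)/def2-SVP in the gas phase, in electronic energy, above the separated molecules. From B3LYP-D3(BJ)/def2-SVP to B3LYP/6-31G(d)//B3LYP-D3(BJ)/def2-SVP the barrier, counted from the separated molecules, rises by 6.7 kcal/mol; both barriers are in electronic energy in the gas phase. For the two sides of the step, this single point yields a reaction energy of 5.8 kcal/mol at B3LYP/6-31G(d)//B3LYP-D3(BJ)/def2-SVP in the gas phase, in electronic energy, between the separate, relaxed molecules of the two sides.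

The second is ωB97M-V/def2-TZVP, a different functional with a different basis set. Its single point places the saddle point at a barrier of 18.4 kcal/mol at ωB97M-V/def2-TZVP//B3LYP-D3(BJ)/def2-SVP in the gas phase, in electronic energy, above the separated molecules. From B3LYP-D3(BJ)/def2-SVP to ωB97M-V/def2-TZVP//B3LYP-D3(BJ)/def2-SVP the barrier, counted from the separated molecules, rises by 2.3 kcal/mol; both barriers are in electronic energy in the gas phase. The two sides of the step are then separated by a reaction energy of -3.8 kcal/mol at ωB97M-V/def2-TZVP//B3LYP-D3(BJ)/def2-SVP in the gas phase, in electronic energy, between the separate, relaxed molecules of the two sides.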